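Which bonds change in the step `C/[N+:1]([CH2-:4])=[CH:3]/[C:7](C)=O.NC(=O)[CH:2]=[CH2:5]>>C[N:1]1[CH2:4][CH2:5][C@@H:2](C(N)=O)[C@H:3]1[C:7](C)=O`, and how far apart do two calculations on the same geometries place its barrier?

As drawn, `[CH2-:4]/[N+:1](C)=[CH:3]\[C:7](C)=O` carries a methyl group on N1, a methylene end C4 with a formal negative charge bonded to N1, and an acetyl group on C3, attached through its carbonyl carbon C7; N1 holds a formal positive charge and a double bond to C3. The alkene `[CH2:5]=[CH:2]C(N)=O` has a carboxamide group on C2 of its double bond, and its other end, C5, is a methylene carbon with two hydrogens. As drawn, from left to right, this step is a 1,3-dipolar cycloaddition of an azomethine ylide to an alkene.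

The ylide brings a chain of three atoms to the reaction, C4, N1 and C3, and the alkene brings two, C2 and C5. C3 bears one hydrogen beside the acetyl group, and C2 bears one hydrogen beside the carboxamide group, so each of these two carbons carries a carbonyl group on its substituent. C4 and C5 carry hydrogens alone. Two bonds form: C3-C2 joins the carbon with the acetyl group to the carbon with the carboxamide group, and C4-C5 joins the two methylene ends. C2-C5 and N1-C3 each drop to a single bond.

The product `C[C:7](=O)[C@@H:3]1[C@H:2](C(N)=O)[CH2:5][CH2:4][N:1]1C` holds a new saturated five-membered ring of N1, C4, C5, C2 and C3. N1 is now a neutral ring nitrogen with its methyl group, and the acetyl and carboxamide groups stand on neighbouring ring carbons, C3 and C2. Both of these carbons are drawn as stereocentres.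

The geometries come from B3LYP-D3(BJ)/def2-SVP; the barriers, electronic energies in the gas phase, count from the complex of the two partners. The transition state computed for this step is the exo one. The barriers here count from the complex to which the two molecules first bind: at B3LYP-D3(BJ)/def2-SVP it lies 11.6 kcal/mol below them, and from them the barrier would read -6.9 kcal/mol, a negative number. Keep basis-set superposition in mind: with a double-zeta basis, partners that sit close use each other's basis functions, so the complex and the saddle point both come out a few kcal/mol too low relative to the separated molecules. Between B3LYP-D3(BJ)/def2-SVP and B3LYP-D3(BJ)/def2-TZVP this step's barrier moves by +2.0 kcal/mol: from 4.7 kcal/mol to 6.7 kcal/mol. That move has a median of +1.4 kcal/mol in its class (308 steps computed alike) and runs from +0.8 kcal/mol to +1.9 kcal/mol in eight of ten: this step lies over the upper end of that span. What to allow for on a next step of this class computed alike: 0.6 kcal/mol around the barrier at B3LYP-D3(BJ)/def2-SVP with the class's median added, as in eight of ten or more of these steps. For this step too the sum came within the allowance: 6.1 kcal/mol, 0.6 kcal/mol from its barrier at B3LYP-D3(BJ)/def2-TZVP; the allowance is the longer of the span's two sides, so a step beyond the span's nearer end can still lie within the allowance; with nothing added the two barriers lie 2.0 kcal/mol apart; this step is itself among the 308 steps counted.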